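Let us put both reactions on the board and read the structures first. The shared partner is the five-membered ring `Br[c:2]1[cH:4][cH:3]o[cH:9]1`, with bromine on C2, hydrogen on C3, C4 and C9, and the ring oxygen between C3 and C9. Across from it we draw `CO/[CH:5]=[CH:7]/C=O` in one case and `O=C/[CH:7]=[CH:5]/C(F)(F)F` in the other. Both alkenes carry an aldehyde group on C7, and C5 carries either the methoxy group or the trifluoromethyl group. That is the one change, and it sits directly on a reacting atom. C3-C5 forms at that carbon, and C9-C7 forms at the carbon with the aldehyde group.

The forecaster reasoned that the aldehyde group would make the alkene the electron-poor partner of the ring. The forecaster argued that the oxygen of the methoxy group would feed electron density into the double bond and partly cancel that effect of the aldehyde. The forecaster expected the trifluoromethyl group to reinforce the aldehyde and lower the accepting orbital. The forecaster concluded that the trifluoromethyl member would have the lower barrier. The forecaster guessed how wide the gap between the two members would be.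

The level is ωB97M-V/def2-TZVP//B3LYP-D3(BJ)/def2-SVP in the gas phase and the energies are given in electronic energy, unless something else is named; a barrier is counted from the separated molecules. Each member's transition state is the endo one; the exo paths are not compared here. The blind forecast that the trifluoromethyl member would have the lower barrier holds: the barrier in electronic energy above the separated molecules at ωB97M-V/def2-TZVP//B3LYP-D3(BJ)/def2-SVP in the gas phase for the trifluoromethyl member, 15.0 kcal/mol, is lower than that for the methoxy member, 26.6 kcal/mol. On the width of that gap, the blind forecast of 4.0 kcal/mol for the gap by which the trifluoromethyl member would lie below the other, both barriers taken in electronic energy above the separated molecules at ωB97M-V/def2-TZVP//B3LYP-D3(BJ)/def2-SVP in the gas phase, came out 7.6 kcal/mol too small. Written as one line for the board, the barrier in electronic energy above the separated molecules at ωB97M-V/def2-TZVP//B3LYP-D3(BJ)/def2-SVP in the gas phase of the methoxy member lies 11.6 kcal/mol above that of the trifluoromethyl member.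

Now we look at each transition state. Bond orders are Wiberg bond orders in the IAO basis and charges are IAO charges, at B3LYP-D3(BJ)/def2-SVP. The group we changed stands on C5. The bond to ask about next is C3-C5. C3-C5 at the transition state of the trifluoromethyl member, 1.94 Å, is longer than that bond at the transition state of the methoxy member, 1.80 Å. Then we go to the other end of the alkene, to C9-C7. C9-C7 at the transition state of the trifluoromethyl member, 2.46 Å, is longer than that bond at the transition state of the methoxy member, 2.39 Å. Within each member we set the two distances against each other. At the transition state of the methoxy member, C9-C7 is less advanced than C3-C5, and C3-C5 is further along than C9-C7 at the transition state of the trifluoromethyl member. Placed on the reaction path, the transition state is central in both members. Where does each step end? The reaction energy in electronic energy between the separate, relaxed molecules of the two sides at ωB97M-V/def2-TZVP//B3LYP-D3(BJ)/def2-SVP in the gas phase for the methoxy member, -6.0 kcal/mol, is higher than that for the trifluoromethyl member, -18.1 kcal/mol.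

Now the reacting carbons, beginning on the ring side, at C3 and C9. The two members are about the same in the charge on C3 and the charge on C9, all at the transition state. We spend our time on the alkene carbons, and C5 carries the changed group. The charge on C5 at the transition state of the trifluoromethyl member, -0.16 e, is more negative than that at the transition state of the methoxy member, 0.09 e. Its neighbour C7 carries the aldehyde group in both members. The charge on C7 at the transition state of the trifluoromethyl member, -0.23 e, is more positive than that at the transition state of the methoxy member, -0.27 e. Does the charge on C7 go along with the barrier in this pair? In this pair the lower barrier in electronic energy above the separated molecules at ωB97M-V/def2-TZVP//B3LYP-D3(BJ)/def2-SVP in the gas phase goes with the less negative charge on C7 at the transition state.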